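Bonds to make and break in `CN(C)[C:9]([O:2][CH2:1][C:5](C(F)(F)F)=[CH2:7])=[S:8]>>CN(C)[C:9](=[O:2])[S:8][CH2:7][C:5](C(F)(F)F)=[CH2:1]`: S8-C7 forms and O2-C1 breaks. The step drawn here, read from left to right, is a [3,3] rearrangement of an O-allylic thiono compound to the S-allylic thiolo compound, drawn as one step. The reactant, `[CH2:7]=[C:5]([CH2:1][O:2][C:9](=[S:8])N(C)C)C(F)(F)F`, has C9 as a thiocarbonyl carbon: it carries a dimethylamino group, a double bond to S8 and a single bond to O2. O2 in turn is bonded to the methylene carbon C1, which is attached to C5. C5 stands in a double bond to C7, a methylene end, and bears the trifluoromethyl group, the only substituent on the three-carbon chain C1, C5, C7. In the product, `[CH2:1]=[C:5]([CH2:7][S:8][C:9](=[O:2])N(C)C)C(F)(F)F`, C9 is a carbonyl carbon: C9-O2 rises to a double bond and S8-C9 drops to a single bond. C7 is now a methylene carbon bonded to S8, as C5-C7 drops to a single bond. C1-C5 rises to a double bond, and C1 is the methylene end. Nothing was optimised in a solvent model: the gas-phase geometries are kept, and the energy in such a model is computed on them as they are; barriers are told in electronic energy, at B3LYP-D3(BJ)/def2-SVP; as its zero a barrier has the reactant at its lowest located minimum. From the gas phase to a conductor-like polarizable continuum model of toluene this step's barrier goes from 23.7 kcal/mol to 23.8 kcal/mol: a change of +0.1 kcal/mol. With 367 steps of this class counted, the barrier shifts by a median of -0.9 kcal/mol, in eight of ten steps by -1.3 kcal/mol to -0.3 kcal/mol; this step, itself counted, lies above that span. Should a further step of the class come up, the barrier in the gas phase less 0.9 kcal/mol serves as the estimate of the one in the conductor-like model of toluene, in most cases within 0.6 kcal/mol (so far does the span reach from its median); the margin is on the shift alone, not on how true the continuum model is; more than half of the median shift is margin here (0.6 kcal/mol of 0.9 kcal/mol): the direction carries to a further step, the size much less so. With this step's own numbers the rule reads 23.7 kcal/mol less 0.9 kcal/mol, or 22.8 kcal/mol; in the conductor-like model of toluene the calculation finds 23.8 kcal/mol; the gap, 1.0 kcal/mol, lies outside the margin; without the 0.9 kcal/mol of the rule the gap is 0.1 kcal/mol, the smaller of the two: here the 0.9 kcal/mol takes the estimate further off.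

How often such an estimate holds was counted on some computed cases of the class; for further cases it may hold less often.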